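`CCC[C:6]#[N+:5][S-:7].FC(F)(F)[C:8]#[CH:9]>>CCC[c:6]1[n:5][s:7][cH:9][c:8]1C(F)(F)F`

`CCC[C:6]#[N+:5][S-:7].c1cc([C:8]#[CH:9])co1>>CCC[c:6]1[n:5][s:7][cH:9][c:8]1-c1ccoc1`

Read from left to right, both reactions drawn here are of one class: each is a 1,3-dipolar cycloaddition of a nitrile sulfide to an alkyne.

The single change between the two structures is the group on C8 of the alkyne: the trifluoromethyl member carries a trifluoromethyl group there, and the 3-furyl member carries a furan ring, bound through the ring carbon next but one to the oxygen. The other reactant is common to both members, a nitrile sulfide: a chain C6-N5-S7 in which C6 bears a propyl group and is triple-bonded to N5, N5 carries a formal positive charge, and the terminal atom S7 carries a formal negative charge. The alkyne is terminal: C8 and C9 share a triple bond, and C9 bears a hydrogen atom. In each member two bonds form, C6-C8 and S7-C9, joining the ends of the chain to the two alkyne carbons; no bond breaks as drawn. The varied group sits on a reacting atom, C8, one end of the new bond C6-C8. Each product is an isothiazole, a five-membered ring of C6, N5, S7, C9 and C8. C6-N5 and C8-C9, triple bonds in the reactants, stand as ring bonds there. The ring carries the propyl group on C6, a hydrogen atom on C9, and the varied group on C8.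

Every barrier below is an electronic energy in the gas phase; the geometries come from B3LYP-D3(BJ)/def2-SVP for both levels; which barrier is the lower is said only for gaps over 1.0 kcal/mol; the zero of both barriers is the separated molecules.

The barriers at M06-2X/def2-TZVP are 7.0 kcal/mol for the trifluoromethyl member and 13.0 kcal/mol for the 3-furyl member: the trifluoromethyl member has the lower one, by 6.0 kcal/mol.

At ωB97M-V/def2-TZVP the calculation gives 5.7 kcal/mol for the trifluoromethyl member and 11.0 kcal/mol for the 3-furyl member; the trifluoromethyl member's is the lower by 5.3 kcal/mol.

From M06-2X/def2-TZVP to ωB97M-V/def2-TZVP the trifluoromethyl member's barrier moves by -1.3 kcal/mol and the 3-furyl member's by -2.0 kcal/mol; the 3-furyl member's barrier less the trifluoromethyl member's makes a gap of +6.0 kcal/mol before the change and of +5.3 kcal/mol after, a move of 0.7 kcal/mol.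

For the 363 pairs counted in this class, which 281 reactions make up, the median size of a barrier's move is 1.9 kcal/mol, that of a gap's move 0.1 kcal/mol; 0.4 kcal/mol or less holds for eight of ten gaps; where the gap is called at M06-2X/def2-TZVP, in 131 pairs, the order holds at ωB97M-V/def2-TZVP in 108, turns in none and is too close to call in 23; this pair is one of those counted.

If a further pair of this class is in question, the gap at ωB97M-V/def2-TZVP is estimated as the gap at M06-2X/def2-TZVP, plus or minus 0.4 kcal/mol in eight cases of ten; a barrier by itself moves by 1.9 kcal/mol in the median, at least twice as far as a gap (0.1 kcal/mol); none of these numbers says how accurate either level is.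

For this pair the gap's move is 0.7 kcal/mol: beyond the 0.4 kcal/mol of eight in ten; the trifluoromethyl member has the lower barrier at M06-2X/def2-TZVP and at ωB97M-V/def2-TZVP alike: the order holds.

How often such an estimate holds was counted on some computed cases of the class; for further cases it may hold less often.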